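`CO[C:4](=O)[C@@:3]1(C)[CH:6]=[CH:8][C:9](C(F)(F)F)=[CH:7]1`

How high is the barrier when the ester group moves around this ring, and how far does that number differ from one level of theory to another?

Let's read the drawing slowly: one new bond, C4-C6, has to form and one old bond, C4-C3, has to break in `CO[C:4](=O)[C@@:3]1(C)[CH:6]=[CH:8][C:9](C(F)(F)F)=[CH:7]1>>CO[C:4](=O)[C@@H:6]1[C:3](C)=[CH:7][C:9](C(F)(F)F)=[CH:8]1`. C4 is the carbonyl carbon of the ester group. In the reactant it is bonded to C3, a carbon of the five-membered ring that also carries the methyl group. C6, its neighbour in the ring, carries a hydrogen, and the trifluoromethyl group stands on C9. In the product the ester group is bonded to C6, which keeps its hydrogen, and C3 keeps the methyl group. The double bonds of the ring have to move as well: C3-C7 rises to a double bond, C8-C9 rises to a double bond, C6-C8 drops to a single bond and C9-C7 drops to a single bond.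

As drawn, from left to right, this step is a [1,5]-sigmatropic shift of an acyl group around a cyclopentadiene ring.

The saddle point and the minima on both sides were optimised at B3LYP-D3(BJ)/def2-SVP, and every other level here is a single point on those geometries. So there are three things to ask. How high is the saddle point above the reactant? How does the product lie against the reactant? How far do both numbers differ from level to level?

What follows is electronic energy at B3LYP-D3(BJ)/def2-SVP in the gas phase, with each barrier counted from the reactant at its lowest located minimum, wherever nothing else is named.

The calculation finds a barrier of 27.8 kcal/mol at B3LYP-D3(BJ)/def2-SVP in the gas phase, in electronic energy, above the reactant at its lowest located minimum. Between the two ends of the step there is a -3.9 kcal/mol reaction energy at B3LYP-D3(BJ)/def2-SVP in the gas phase, in electronic energy, between the reactant and the product, each at its lowest located minimum.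

Now take the dispersion term out. This step then has a barrier of 27.4 kcal/mol at B3LYP/def2-SVP//B3LYP-D3(BJ)/def2-SVP in the gas phase, in electronic energy, above the reactant at its lowest located minimum. The two ends are separated by a -4.8 kcal/mol reaction energy at B3LYP/def2-SVP//B3LYP-D3(BJ)/def2-SVP in the gas phase, in electronic energy, between the reactant and the product, each at its lowest located minimum. At B3LYP-D3(BJ)/def2-SVP, in electronic energy, the D3(BJ) dispersion term moves the barrier, counted from the reactant at its lowest located minimum, by 0.4 kcal/mol: the two values count as about the same.

Next, put the dispersion term back and change the basis set. The computed value is a barrier of 28.1 kcal/mol at B3LYP-D3(BJ)/6-31G(d)//B3LYP-D3(BJ)/def2-SVP in the gas phase, in electronic energy, above the reactant at its lowest located minimum. For the two ends, there is a -3.9 kcal/mol reaction energy at B3LYP-D3(BJ)/6-31G(d)//B3LYP-D3(BJ)/def2-SVP in the gas phase, in electronic energy, between the reactant and the product, each at its lowest located minimum. From B3LYP-D3(BJ)/def2-SVP to B3LYP-D3(BJ)/6-31G(d)//B3LYP-D3(BJ)/def2-SVP the barrier, counted from the reactant at its lowest located minimum, moves by 0.3 kcal/mol: the two values count as about the same; both barriers are in electronic energy in the gas phase.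

Stay with that basis set and change the method. Here the step has a barrier of 27.8 kcal/mol at M06-2X/6-31G(d)//B3LYP-D3(BJ)/def2-SVP in the gas phase, in electronic energy, above the reactant at its lowest located minimum, and the two ends stand at a -3.5 kcal/mol reaction energy at M06-2X/6-31G(d)//B3LYP-D3(BJ)/def2-SVP in the gas phase, in electronic energy, between the reactant and the product, each at its lowest located minimum. From B3LYP-D3(BJ)/def2-SVP to M06-2X/6-31G(d)//B3LYP-D3(BJ)/def2-SVP the barrier, counted from the reactant at its lowest located minimum, moves by 0.0 kcal/mol: the two values count as about the same; both barriers are in electronic energy in the gas phase.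

Now return to the basis set of the geometries with another method. The calculation now yields a barrier of 25.9 kcal/mol at PBE0-D3(BJ)/def2-SVP//B3LYP-D3(BJ)/def2-SVP in the gas phase, in electronic energy, above the reactant at its lowest located minimum, along with a -4.2 kcal/mol reaction energy at PBE0-D3(BJ)/def2-SVP//B3LYP-D3(BJ)/def2-SVP in the gas phase, in electronic energy, between the reactant and the product, each at its lowest located minimum. From B3LYP-D3(BJ)/def2-SVP to PBE0-D3(BJ)/def2-SVP//B3LYP-D3(BJ)/def2-SVP the barrier, counted from the reactant at its lowest located minimum, falls by 1.9 kcal/mol; both barriers are in electronic energy in the gas phase.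

One level remains, with both its method and its basis set changed. It comes out with a barrier of 29.8 kcal/mol at ωB97X-D/def2-TZVP//B3LYP-D3(BJ)/def2-SVP in the gas phase, in electronic energy, above the reactant at its lowest located minimum, along with a -3.7 kcal/mol reaction energy at ωB97X-D/def2-TZVP//B3LYP-D3(BJ)/def2-SVP in the gas phase, in electronic energy, between the reactant and the product, each at its lowest located minimum. From B3LYP-D3(BJ)/def2-SVP to ωB97X-D/def2-TZVP//B3LYP-D3(BJ)/def2-SVP the barrier, counted from the reactant at its lowest located minimum, rises by 2.0 kcal/mol; both barriers are in electronic energy in the gas phase.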